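`COC(=O)[N+:7](=[O:2])[O-:5].CO[C:8]#[CH:3]`

Two new bonds have to be made here, O2-C3 and O5-C8. O2-N7 drops to a single bond. C3-C8 is a triple bond in `[CH:3]#[C:8]OC` and a double bond in `COC(=O)[N:7]1[O:2][CH:3]=[C:8](OC)[O:5]1`. N7 and its two oxygens come from `COC(=O)[N+:7](=[O:2])[O-:5]`, where N7 also carries the ester group. On the other partner, C8 carries the methoxy group and C3 its hydrogen. In the product, O2, N7, O5, C8 and C3 make a ring of five atoms. The transition state has the reacting atoms in a ring of five as well.

A chemist planning this reaction asks for one number for the climb to that saddle point. Which number is it? Is it the electronic energy, the enthalpy or the free energy? How far does it move when the method changes, and where does it go once a solvent is brought in?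

Start from a fixed reference: the level is ωB97M-V/def2-TZVP//B3LYP-D3(BJ)/def2-SVP in the gas phase and the energies are given in electronic energy, unless something else is named; a barrier is counted from the separated molecules. On that footing the calculation gives a barrier in electronic energy above the separated molecules at ωB97M-V/def2-TZVP//B3LYP-D3(BJ)/def2-SVP in the gas phase that comes to 23.8 kcal/mol. This bare figure is the starting point for each of the other kinds of energy.

Bringing in the zero-point vibrations, the step shows a barrier in electronic energy with zero-point energy above the separated molecules at ωB97M-V/def2-TZVP//B3LYP-D3(BJ)/def2-SVP in the gas phase that comes to 24.7 kcal/mol. Enthalpy is the next kind, with a barrier in enthalpy above the separated molecules at ωB97M-V/def2-TZVP//B3LYP-D3(BJ)/def2-SVP in the gas phase that comes to 24.0 kcal/mol. Free energy comes after that, and here the step has a barrier in free energy (harmonic, 1 atm) above the separated molecules at ωB97M-V/def2-TZVP//B3LYP-D3(BJ)/def2-SVP in the gas phase that comes to 37.9 kcal/mol. Set beside the electronic energy on the geometry's own level, going from electronic energy to free energy (harmonic, 1 atm) at B3LYP-D3(BJ)/def2-SVP in the gas phase raises the barrier, counted from the separated molecules, by 14.1 kcal/mol.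

The soft vibrations can be handled another way. The treatment of low modes after Grimme places each vibration's entropy between that of a harmonic oscillator and that of a free rotor, nearer the rotor the softer the vibration, and leaves zero-point energy and enthalpy harmonic. With that treatment the step has a barrier in free energy (low modes after Grimme, 1 atm) above the separated molecules at ωB97M-V/def2-TZVP//B3LYP-D3(BJ)/def2-SVP in the gas phase that comes to 38.0 kcal/mol. The last choice in this line is the standard state, and the two free energies on the new footing are a barrier in free energy (harmonic, 1 M) above the separated molecules at ωB97M-V/def2-TZVP//B3LYP-D3(BJ)/def2-SVP in the gas phase that comes to 36.0 kcal/mol and a barrier in free energy (low modes after Grimme, 1 M) above the separated molecules at ωB97M-V/def2-TZVP//B3LYP-D3(BJ)/def2-SVP in the gas phase that comes to 36.1 kcal/mol.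

Now keep the geometries and change only the method. Side by side, the barrier in electronic energy above the separated molecules in the gas phase, always with the saddle point and the minima on both sides as optimised at B3LYP-D3(BJ)/def2-SVP, comes to 16.3 kcal/mol at B3LYP-D3(BJ)/def2-SVP, 23.2 kcal/mol at M06-2X/6-311+G(d,p), 20.2 kcal/mol at PBE0-D3(BJ)/def2-TZVP, 21.9 kcal/mol at ωB97X-D/def2-SVP and 23.8 kcal/mol at ωB97M-V/def2-TZVP. Against the geometry's own level, going from B3LYP-D3(BJ)/def2-SVP to M06-2X/6-311+G(d,p)//B3LYP-D3(BJ)/def2-SVP, in electronic energy in the gas phase, raises the barrier, counted from the separated molecules, by 6.8 kcal/mol. The second comparison of this sort is that going from B3LYP-D3(BJ)/def2-SVP to PBE0-D3(BJ)/def2-TZVP//B3LYP-D3(BJ)/def2-SVP, in electronic energy in the gas phase, raises the barrier, counted from the separated molecules, by 3.9 kcal/mol. The third is that going from B3LYP-D3(BJ)/def2-SVP to ωB97X-D/def2-SVP//B3LYP-D3(BJ)/def2-SVP, in electronic energy in the gas phase, raises the barrier, counted from the separated molecules, by 5.6 kcal/mol.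

Solvent comes last, with two continuum descriptions for each of two solvents. For the first solvent, going from the gas phase to a conductor-like polarizable continuum model of acetonitrile at B3LYP-D3(BJ)/def2-SVP, in electronic energy, raises the barrier, counted from the separated molecules, by 3.6 kcal/mol, and going from the gas phase to the SMD (solvation model based on density) continuum model of acetonitrile at B3LYP-D3(BJ)/def2-SVP, in electronic energy, raises the barrier, counted from the separated molecules, by 3.0 kcal/mol. For the second solvent, going from the gas phase to a conductor-like polarizable continuum model of toluene at B3LYP-D3(BJ)/def2-SVP, in electronic energy, raises the barrier, counted from the separated molecules, by 2.1 kcal/mol, and going from the gas phase to the SMD (solvation model based on density) continuum model of toluene at B3LYP-D3(BJ)/def2-SVP, in electronic energy, raises the barrier, counted from the separated molecules, by 1.6 kcal/mol.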